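Student: Here is the step `CC(C)(C)C[S:1][O:4][CH2:3][C:9]#[C:6]C(F)(F)F>>CC(C)(C)C[S@@:1](=[O:4])[C:6](C(F)(F)F)=[C:9]=[CH2:3]`. Which bonds change, and how far does its barrier move between two kinds of calculation?

Tutor: Start with the groups on the reacting atoms. S1 carries a methylene group that ends in a tert-butyl group, and its other single bond goes to O4. O4 is bonded to C3, a methylene carbon with two hydrogens. C3 is joined to C9, one end of the alkyne. C6, the other end of that triple bond, carries a trifluoromethyl group. The reacting atoms therefore make up a chain that runs S1, O4, C3, C9, C6, with S1 and C6 at its two ends. The step drawn here, read from left to right, is a [2,3]-sigmatropic rearrangement of a propargylic sulfenate to an allenyl sulfoxide. Now take the bonds that change. The two ends of the chain become bonded: C6-S1 forms, a new bond from sulfur to the carbon bearing the trifluoromethyl group. C3-O4 breaks, and this detaches the oxygen from the methylene carbon. O4 remains on sulfur, and O4-S1 rises to a double bond. C9-C3 rises to a double bond as well. C6-C9, drawn as a triple bond in the reactant, is drawn as a double bond in the product. New in the product are the sulfoxide centre at S1, which now bears O4, C6 and the original methylene group and is drawn with a defined configuration, and the allene unit C6, C9, C3, which ends in a methylene group at C3. At the saddle point, the reacting atoms form a ring of five atoms.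

Gas phase, electronic energies, barriers from the reactant at its lowest located minimum; the geometries come from B3LYP-D3(BJ)/def2-SVP. At B3LYP/def2-SVP this step's barrier is 20.6 kcal/mol, at B3LYP-D3(BJ)/def2-SVP 19.0 kcal/mol: a move by -1.6 kcal/mol. Eight of ten of the 65 steps of its class computed alike show a move between -4.0 kcal/mol and -0.8 kcal/mol, with a median of -2.3 kcal/mol: this step lies inside that span. A next step of this class computed alike: its barrier at B3LYP/def2-SVP plus the class's median, give or take 1.7 kcal/mol, is what to expect at B3LYP-D3(BJ)/def2-SVP: it held in eight of ten or more of these steps. This step's own sum, 18.3 kcal/mol, misses its barrier at B3LYP-D3(BJ)/def2-SVP by 0.7 kcal/mol: within the allowance; taken as it is, the barrier at B3LYP/def2-SVP misses that at B3LYP-D3(BJ)/def2-SVP by 1.6 kcal/mol; this step is itself among the 65 steps counted.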